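Two bonds are to be made in `COC(=O)C[N-:1]/[N+:8](C)=[N:2]/C.FC(F)(F)[C:3]#[CH:6]>>COC(=O)C[N:1]1[N:8](C)[N:2](C)[C:3](C(F)(F)F)=[CH:6]1`: N2-C3 and N1-C6. No bond breaks as drawn. N2-N8 drops to a single bond, and C3-C6 drops to a double bond. N8-N1 is drawn single on both sides.

What does the nitrogen partner bring? It brings a chain of three nitrogens, N1, N8 and N2. N1 stands at one end, bears the formal negative charge and carries a methylene group, and that methylene leads on to the methyl ester. N8 stands in the middle, bears the formal positive charge and carries a methyl group. N2 stands at the other end, carries a methyl group and is joined to N8 by the double bond. The new bonds sit at the two ends of the chain, and N8 takes none.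

What does the other partner bring? It brings a triple bond between C3 and C6. C3 carries the trifluoromethyl group. C6 is the terminal carbon and carries one hydrogen.

Which end meets which? As drawn, N2, the end with the methyl group, joins C3, the carbon with the trifluoromethyl group. N1, the end with the ester side chain, joins C6, the carbon with the hydrogen.

What stands at the end of the step? The product is a ring of five atoms as drawn: N1 is bonded to N8, N8 to N2, N2 to C3, C3 to C6 and C6 to N1. Each of the three nitrogens has three single bonds and no formal charge, and the one double bond of the ring lies between C3 and C6.

What lies between the two ends of the path? From the complex of the two partners the path passes a saddle point, and there the reacting atoms form a ring of five atoms.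

How high is that saddle point?

Energies are electronic, at B3LYP-D3(BJ)/def2-SVP; the barrier is counted from the complex of the two partners; each number in a solvent rests on single points at the gas-phase geometries and is set against the gas phase; 0.5 kcal/mol or less counts as about the same. The calculation finds a barrier of 15.1 kcal/mol in the gas phase. With the conductor-like model, acetonitrile raises the barrier by 1.7 kcal/mol; toluene raises it by 1.0 kcal/mol. With SMD, acetonitrile raises the barrier by 1.6 kcal/mol; toluene raises it by 0.5 kcal/mol: the second counts as about the same as in the gas phase. The conductor-like model and SMD lie within 0.5 kcal/mol of each other in the barrier, for each solvent.

The charges are IAO charges. The labelled atoms are N1, N8 and N2 of the nitrogen chain and C3 and C6 of the triple bond; at them N2-C3 and N1-C6 form, N2-N8 drops to a single bond, C3-C6 drops to a double bond, and N8-N1 stays drawn single. The labelled atoms bear 0.17 e less charge, whatever its sign, at the transition state than at the reactant end of the path. In every 100 steps computed alike whose labelled atoms bear over 0.10 e less charge, signs aside, at the transition state, acetonitrile in the conductor-like model lowers the barrier in 31, raises it in 34 and leaves it about the same in 35: this step belongs to the 34 with the higher barrier; in SMD acetonitrile raises this step's barrier.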